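The dipole `CC[C:4]#[N+:5][O-:3]` carries an ethyl group on C4, which is triply bonded to N5, and N5 bears the oxide oxygen O3. The partner `C[C:9]1=[CH:2]CCC1=O` is a five-membered ring ketone. Its double bond C9-C2 has a methyl group and the carbonyl carbon on C9, while C2 bears one hydrogen and a ring methylene.

Which bonds must change? C4-C9 forms and O3-C2 forms, so a new ring made of C4, N5, O3, C2 and C9 is fused onto the carbocycle. This gives `CC[C:4]1=[N:5][O:3][C@H:2]2CCC(=O)[C@@:9]12C`, in which C9 has four carbon neighbours.

What would one expect for the energies from the structures alone? The forecaster reasoned that C4 has to bond to a carbon flanked by the methyl and carbonyl groups, and that this should make the climb harder than with a simple terminal alkene. It thought that the dipole's carbon would rather attack the other end of the double bond. The forecaster argued that trading two pi bonds for two sigma bonds should release much energy, and it expected the lost conjugation with the carbonyl group to temper that release.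

A convention is needed before any energy: unless something else is named, an energy here is an electronic energy at ωB97M-V/def2-TZVP on geometries from B3LYP-D3(BJ)/def2-SVP in the gas phase, and a barrier is counted from the separated molecules. For the saddle point, the calculation gives a barrier in electronic energy above the separated molecules at ωB97M-V/def2-TZVP//B3LYP-D3(BJ)/def2-SVP in the gas phase that comes to 11.1 kcal/mol. On that height, the blind forecast of 14.5 kcal/mol for the barrier in electronic energy above the separated molecules at ωB97M-V/def2-TZVP//B3LYP-D3(BJ)/def2-SVP in the gas phase was 3.4 kcal/mol too high. Across the whole step there is a reaction energy of -44.8 kcal/mol in electronic energy between the separate, relaxed molecules of the two sides at ωB97M-V/def2-TZVP//B3LYP-D3(BJ)/def2-SVP in the gas phase. The blind forecast of -38.0 kcal/mol for the reaction energy in electronic energy between the separate, relaxed molecules of the two sides at ωB97M-V/def2-TZVP//B3LYP-D3(BJ)/def2-SVP in the gas phase was 6.8 kcal/mol too high.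

How does the barrier read in other kinds of energy? Zero-point energy is the vibrational energy that a molecule keeps even in its lowest vibrational state. With this term included, going from electronic energy to electronic energy with zero-point energy at B3LYP-D3(BJ)/def2-SVP in the gas phase raises the barrier, counted from the separated molecules, by 1.1 kcal/mol. For the enthalpy, going from electronic energy to enthalpy at B3LYP-D3(BJ)/def2-SVP in the gas phase moves the barrier, counted from the separated molecules, by 0.4 kcal/mol, which counts as about the same. The free energy comes next: going from electronic energy to free energy (harmonic, 1 atm) at B3LYP-D3(BJ)/def2-SVP in the gas phase raises the barrier, counted from the separated molecules, by 14.1 kcal/mol. With the other treatment of the low modes, going from electronic energy to free energy (low modes after Grimme, 1 atm) at B3LYP-D3(BJ)/def2-SVP in the gas phase raises the barrier, counted from the separated molecules, by 14.7 kcal/mol. Changing the standard state as well leaves a barrier in free energy (low modes after Grimme, 1 M) above the separated molecules at ωB97M-V/def2-TZVP//B3LYP-D3(BJ)/def2-SVP in the gas phase that comes to 23.9 kcal/mol.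

From where is the count taken? There is a second starting point to choose. Counting from it, the same saddle point has a barrier in electronic energy above the complex of the two partners at ωB97M-V/def2-TZVP//B3LYP-D3(BJ)/def2-SVP in the gas phase that comes to 19.5 kcal/mol. In free energy, that zero yields a barrier in free energy (low modes after Grimme, 1 M) above the complex of the two partners at ωB97M-V/def2-TZVP//B3LYP-D3(BJ)/def2-SVP in the gas phase that comes to 21.3 kcal/mol. As for the distance between the two zeros at the level of the geometries, counted from the complex of the two partners the barrier in electronic energy at B3LYP-D3(BJ)/def2-SVP in the gas phase is 10.8 kcal/mol higher than counted from the separated molecules. One caution: in a basis of this size each partner borrows the other's basis functions once the two are close, which lowers the complex and the transition state by a few kcal/mol against the separated molecules (basis-set superposition).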